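Trace the step `Cl[C:7]#[N+:9][O-:1].C/[N:4]=[CH:2]/CC(F)F>>C[N:4]1[C:7](Cl)=[N:9][O:1][C@@H:2]1CC(F)F` along its path from the reactant end to the product end.

The ring in which the bonds change holds five atoms: C7, N9 and O1 from `[O-:1][N+:9]#[C:7]Cl`, and N4 and C2 from `C/[N:4]=[CH:2]/CC(F)F`. In `[O-:1][N+:9]#[C:7]Cl`, C7 carries the chlorine atom and is drawn with a triple bond to N9. N9 bears a formal positive charge, and O1, bonded to N9, bears a formal negative charge. Those three atoms make a chain with C7 and O1 at its ends. In `C/[N:4]=[CH:2]/CC(F)F`, N4 carries the methyl group and is drawn with a double bond to C2. C2 carries one hydrogen atom and a methylene group that leads on to the difluoromethyl group.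

As drawn, from left to right, this step is a 1,3-dipolar cycloaddition of a nitrile oxide to an imine.

Two bonds form: C7-N4 and O1-C2. C7-N4 links the carbon that carries chlorine to the nitrogen that carries methyl. O1-C2 links the oxygen to the carbon that carries the side chain. N4-C2 drops to a single bond. C7-N9 is drawn triple on the left and double in `C[N:4]1[C:7](Cl)=[N:9][O:1][C@@H:2]1CC(F)F`, where C7 still carries the chlorine atom. O1 and N9 stay joined in the ring. No atom leaves: every atom of both reactants stands in `C[N:4]1[C:7](Cl)=[N:9][O:1][C@@H:2]1CC(F)F`, and the formal charges of `[O-:1][N+:9]#[C:7]Cl` are gone there. In `C[N:4]1[C:7](Cl)=[N:9][O:1][C@@H:2]1CC(F)F`, C2 is a stereocentre bearing hydrogen, O1, N4 and the side chain.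

For the energies along the way, unless something else is named, an energy here is an electronic energy at B3LYP-D3(BJ)/def2-SVP in the gas phase, and a barrier is counted from the complex of the two partners. For the bonds, by bond order is meant the Wiberg bond order in the IAO basis.

The bonds to watch are C7-N4 and O1-C2. 1% into the stretch of the path in which the bonds change, the electronic energy at B3LYP-D3(BJ)/def2-SVP in the gas phase stands at 5.8 kcal/mol above the complex of the two partners; C7-N4 is 2.38 Å long (bond order 0.08), O1-C2 is 2.79 Å long (0.04).

Where does the transition state lie? The transition state comes at 18% of the stretch of the path in which the bonds change. In terms of bond order, the two forming bonds have made 19% of their change in bond order at the transition state, on average: by that measure (under 40% early, over 60% late) it is early; where it lies on the way, in per cent of the stretch, is another measure.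

How high does it stand? The climb comes out as an 8.6 kcal/mol barrier in electronic energy above the complex of the two partners at B3LYP-D3(BJ)/def2-SVP in the gas phase. Beside it stands an 11.6 kcal/mol barrier in electronic energy above the complex of the two partners at ωB97M-V/def2-TZVP//B3LYP-D3(BJ)/def2-SVP in the gas phase.

Do C7-N4 and O1-C2 change together or one after the other? Along the path O1-C2 lags behind C7-N4. Each of the two has its own place on the stretch: C7-N4 is half changed at 30% of the stretch of the path in which the bonds change, and O1-C2 is half changed at 68% of that stretch. The path runs in two stages through a single transition state, with no minimum between them.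

The atoms to look at now are O1 and C2, with C7 and N4 beside them. 75% into the stretch of the path in which the bonds change, the electronic energy at B3LYP-D3(BJ)/def2-SVP in the gas phase stands at 21.8 kcal/mol below the complex of the two partners; C7-N4 is 1.43 Å long (bond order 0.98), O1-C2 is 1.92 Å long (0.57). At 75% of that stretch the path is not yet at its end: the energy there lies 21.5 kcal/mol above the minimum at the product end of the path. The calculation gives a reaction energy of -43.3 kcal/mol in electronic energy between the minima at the two ends of the path at B3LYP-D3(BJ)/def2-SVP in the gas phase.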